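The forecaster could see the structures, the bonds that change, the level, the medium and the question asked; it could see no number of the calculation. The reaction as drawn is `C/[CH:7]=[CH:4]/[CH:3]=[CH2:1].C1COC(C[CH:5]=[O:9])O1>>C[C@@H:7]1[CH:4]=[CH:3][CH2:1][C@@H:5](CC2OCCO2)[O:9]1`. As drawn, from left to right, this step is a hetero-Diels-Alder reaction of a diene with a heterodienophile. Partner A is `[CH2:1]=[CH:3]/[CH:4]=[CH:7]/C`, which bears C1, C3, C4 and C7, and partner B is `[O:9]=[CH:5]CC1OCCO1`, which bears C5 and O9. Two bonds form, C1-C5 and C7-O9, and a ring of six atoms closes, running O9, C5, C1, C3, C4, C7. C3-C4 rises to a double bond, whereas C1-C3, C4-C7 and C5-O9 each drop to a single bond. The methyl group stays on C7, and the chain with the cyclic acetal stays on C5.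

The forecaster reasoned that the aldehyde carried only an alkyl chain with a remote acetal. It thought that no strong group was there to lower the accepting orbital of the carbonyl. The forecaster judged the methyl group of the diene to be a mild donor. The forecaster concluded that this plain pair would get no help on the way to the transition state, and it guessed a figure for the barrier on that ground. For the lengths, the methyl group on C7 should push the largest frontier coefficient to the remote terminus C1. The forecaster assumed that C5 would be the electrophilic end of the aldehyde. The forecaster inferred that C1-C5 would be well advanced at the transition state, while C7-O9 would lag. It also reasoned that a carbon-oxygen partial bond would form at a greater distance relative to its final length than a carbon-carbon bond. The forecaster guessed one length for each forming bond on these lines. The second bond should still be long at the transition state, and the two partners should be only mildly distorted. The forecaster concluded that the transition state would be early.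

The calculation takes up these questions in turn, beginning with the geometry. The path has a single stage. At the transition state the reacting atoms form a ring of six atoms, in the exo arrangement. How far apart do the reacting atoms stand there? The optimised structure has C1-C5 measuring 2.05 Å at the transition state. The forecast of 2.05 Å for C1-C5 turned out exactly right, which counts as a hit. On the oxygen side, the saddle point has C7-O9 measuring 2.06 Å. The forecast of 2.45 Å for C7-O9 turned out 0.39 Å too long. The path ends with C1-C5 measuring 1.54 Å at the product end of the path and C7-O9 measuring 1.42 Å.

How far have the bonds come at the saddle point? For the terms used from here on, the bond orders are of Wiberg's kind, in the IAO basis and the charges are IAO charges, at B3LYP-D3(BJ)/def2-SVP. The new ring bonds appear with a C1-C5 bond order of 0.47 at the transition state and a C7-O9 bond order of 0.32. Within the diene chain stand a C3-C4 bond order of 1.43, a C1-C3 bond order of 1.42 and a C4-C7 bond order of 1.44. The carbonyl group has a C5-O9 bond order of 1.44. C1-C5 has made 47% of its change in bond order, and C7-O9 has made 34% of its change in bond order. On average the two forming bonds stand at 40% of their change in bond order. The blind forecast that the transition state would be early does not hold: this is a central transition state.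

Where does the charge go on the way there? Partner A has given up 0.23 e of charge at the transition state, and partner B has taken up 0.23 e of charge at the transition state. The frontier orbitals in question are the HOMO of partner A at -6.2 eV at B3LYP-D3(BJ)/def2-SVP and the LUMO of partner B at -0.8 eV at B3LYP-D3(BJ)/def2-SVP. Between the two partners, the gap from the HOMO of partner B to the LUMO of partner A at B3LYP-D3(BJ)/def2-SVP, 6.0 eV, is larger than the gap from the HOMO of partner A to the LUMO of partner B at B3LYP-D3(BJ)/def2-SVP, 5.4 eV.

What remains is the height of the climb. Unless something else is named, barriers are counted from the separated molecules and given in electronic energy, in the gas phase, at B3LYP-D3(BJ)/def2-TZVP//B3LYP-D3(BJ)/def2-SVP. The electronic distortion energy of partner B at B3LYP-D3(BJ)/def2-SVP in the gas phase, 15.7 kcal/mol, is smaller than that of partner A, 25.3 kcal/mol. Next comes an electronic interaction energy of -21.7 kcal/mol between the two distorted partners at the transition state at B3LYP-D3(BJ)/def2-SVP in the gas phase. The 25.3 kcal/mol of electronic energy to distort partner A, the 15.7 kcal/mol of electronic energy to distort partner B and the electronic interaction energy of -21.7 kcal/mol between them add up to the barrier of 19.3 kcal/mol in electronic energy above the separated molecules at B3LYP-D3(BJ)/def2-SVP in the gas phase. The step as a whole comes with a reaction energy of -20.4 kcal/mol in electronic energy between the separate, relaxed molecules of the two sides at B3LYP-D3(BJ)/def2-TZVP//B3LYP-D3(BJ)/def2-SVP in the gas phase. Level after level on the same structures (the saddle point and the minima on both sides, from B3LYP-D3(BJ)/def2-SVP), the barrier in electronic energy above the separated molecules in the gas phase reads 19.3 kcal/mol at B3LYP-D3(BJ)/def2-SVP, 26.4 kcal/mol at B3LYP/6-31G(d), 24.4 kcal/mol at M06-2X/def2-TZVP, 17.7 kcal/mol at PBE0-D3(BJ)/def2-SVP and 22.5 kcal/mol at B3LYP-D3(BJ)/def2-TZVP. The blind forecast of 28.0 kcal/mol for the barrier in electronic energy above the separated molecules at B3LYP-D3(BJ)/def2-TZVP//B3LYP-D3(BJ)/def2-SVP in the gas phase turned out 5.5 kcal/mol too high. On the same geometries the more reliable ωB97M-V/def2-TZVP gives this step a barrier of 24.0 kcal/mol and a reaction energy of -28.8 kcal/mol.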